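Student: When this ketene meets this alkyne, which alkyne carbon ends up bonded to the carbonyl carbon?

Tutor: Let us sharpen that into one question: does the carbonyl carbon of the ketene join the alkyne carbon that carries the methyl group, or the one that carries the methoxymethyl group? Start with the two molecules and read them atom by atom. The ketene is `O=[C:1]=[C:3](Cl)Cl`. Here C1 is the carbonyl carbon, and C3 is the carbon that carries both chlorines. The alkyne is `COC[C:6]#[C:9]C`. Here C6 carries the methoxymethyl group and C9 carries the methyl group. We call C9 the lighter-group carbon and C6 the heavier-group carbon, and each path takes its name from the carbon that joins C1.

Now the fork. The lighter-group carbon to carbonyl carbon path is drawn `O=[C:1]=[C:3](Cl)Cl.COC[C:6]#[C:9]C>>COC[C:6]1=[C:9](C)[C:1](=O)[C:3]1(Cl)Cl`, and there C1-C9 and C3-C6 form. The heavier-group carbon to carbonyl carbon path is drawn `O=[C:1]=[C:3](Cl)Cl.COC[C:6]#[C:9]C>>COC[C:6]1=[C:9](C)[C:3](Cl)(Cl)[C:1]1=O`, and there C1-C6 and C3-C9 form. Both paths make two new bonds, and in both C3-C1 drops to a single bond and C6-C9 drops from a triple to a double bond. Each product holds a four-membered ring with a ketone and a ring double bond, and the two products differ in where the groups stand around that ring: `COCC1=C(C)C(=O)C1(Cl)Cl` on the one side and `COCC1=C(C)C(Cl)(Cl)C1=O` on the other.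

Three things are open. How far has each new bond come at its transition state? How high is each barrier? Is there any gap between the two? For the first question we need distances and a scale of bonding, and the bond orders are of Wiberg's kind, in the IAO basis, at B3LYP-D3(BJ)/def2-SVP.

Take the pairing in which C9 meets C1 and C6 meets C3. The calculation shows 2.81 Å for C3-C6 and 1.76 Å for C1-C9 at the transition state of the lighter-group carbon to carbonyl carbon path. On the scale of bond order, C3-C6 stands at 10% of its change in bond order, and C1-C9 stands at 51% of its change in bond order.

Now turn to the pairing in which C6 meets C1 and C9 meets C3. The optimised structure has 2.88 Å for C3-C9 and 1.80 Å for C1-C6 at the transition state of the heavier-group carbon to carbonyl carbon path. Again on the scale of bond order, C3-C9 stands at 8% of its change in bond order, and C1-C6 stands at 47% of its change in bond order.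

That brings us to the energies, and both paths start from one common zero. The setting, unless another is named: electronic energy, ωB97M-V/def2-TZVP//B3LYP-D3(BJ)/def2-SVP, the gas phase, with a barrier measured from the separated molecules. From there, the barrier in electronic energy above the separated molecules at ωB97M-V/def2-TZVP//B3LYP-D3(BJ)/def2-SVP in the gas phase on the heavier-group carbon to carbonyl carbon path, 11.7 kcal/mol, and that on the lighter-group carbon to carbonyl carbon path, 11.7 kcal/mol, are about the same. Put as a single gap, the barrier in electronic energy above the separated molecules at ωB97M-V/def2-TZVP//B3LYP-D3(BJ)/def2-SVP in the gas phase of the lighter-group carbon to carbonyl carbon path and that of the heavier-group carbon to carbonyl carbon path lie 0.0 kcal/mol apart, which counts as about the same. For your question, then, the lighter-group carbon to carbonyl carbon path and the heavier-group carbon to carbonyl carbon path lie too close to name a winner.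

We can still look closely at the two transition states, one question at a time. Which of the two new bonds has come further in each? C1-C9 is further along than C3-C6 at the transition state of the lighter-group carbon to carbonyl carbon path. In the other pairing, at the transition state of the heavier-group carbon to carbonyl carbon path, C3-C9 is less advanced than C1-C6. Where do the two transition states stand on the way from the starting molecules to the ring? In the calculation, the transition state is early in both paths.

What about the two products themselves? Here, the reaction energy in electronic energy between the separate, relaxed molecules of the two sides at ωB97M-V/def2-TZVP//B3LYP-D3(BJ)/def2-SVP in the gas phase on the heavier-group carbon to carbonyl carbon path, -59.4 kcal/mol, and that on the lighter-group carbon to carbonyl carbon path, -59.0 kcal/mol, are about the same. One other pair of barriers belongs beside the first, for you to read next to it: the barrier in electronic energy above the separated molecules at B3LYP-D3(BJ)/def2-SVP in the gas phase on the heavier-group carbon to carbonyl carbon path, 5.7 kcal/mol, and that on the lighter-group carbon to carbonyl carbon path, 5.3 kcal/mol, are about the same.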